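Student: What can I read off this step from its structures alone, and what happens at its reacting atoms?

Tutor: Start with the groups on the reacting atoms, and read them straight off the drawing: `C/[N:9]=[N+:6](\C)[N-:8]C1CCC1.FC(F)(F)[C:4]#[CH:2]>>C[N:9]1[N:6](C)[N:8](C2CCC2)[CH:2]=[C:4]1C(F)(F)F`. As drawn, from left to right, this step is a 1,3-dipolar cycloaddition of an azimine to an alkyne. One molecule is an open chain of three nitrogens, N9, N6 and N8. N9 carries a methyl group and is drawn with a double bond to N6. N6, the middle atom, carries another methyl group and a formal positive charge. N8 carries a formal negative charge and a cyclobutyl group, attached through one carbon of that group, and a single bond joins it to N6. The other molecule is a terminal alkyne, with a triple bond between C4 and C2. C2 bears one hydrogen, and C4 bears the trifluoromethyl group.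

Now pair the ends of the chain with the ends of the alkyne. Two bonds form. N9-C4 forms between the methyl-bearing end of the chain and the carbon with the trifluoromethyl group. N8-C2 forms between the cyclobutyl-bearing end and the carbon with the hydrogen. N6, in the middle, takes no new partner. N9-N6 drops to a single bond. C4-C2 is drawn as a double bond in the product. The formal charges on N6 and N8 are gone from the drawn product. That product is a five-membered ring of N9, N6, N8, C2 and C4.

One level serves throughout, B3LYP-D3(BJ)/def2-SVP, and the energies are electronic; a barrier is counted from the separated molecules; nothing was optimised in a solvent model: the gas-phase geometries are kept, and the energy in such a model is computed on them as they are. In the gas phase this step's barrier is 6.1 kcal/mol; in a conductor-like polarizable continuum model of acetonitrile it is 9.0 kcal/mol; that makes a shift of +2.9 kcal/mol. In the class as counted, 406 steps, a median shift of +3.6 kcal/mol is found, and a span of +1.4 kcal/mol to +5.9 kcal/mol for eight of ten; this step, itself counted, lies within that span. As for a further step of this class, its barrier in the gas phase plus 3.6 kcal/mol stands for the one in the conductor-like model of acetonitrile, the margin being 2.3 kcal/mol (so far does the span reach from its median); the margin speaks of the shift alone and leaves open whether the continuum model is right; more than half of the median shift is margin here (2.3 kcal/mol of 3.6 kcal/mol): the direction carries to a further step, the size much less so. Carried out on this step, the rule gives 6.1 kcal/mol plus 3.6 kcal/mol, that is 9.7 kcal/mol, and the calculation in the conductor-like model of acetonitrile has 9.0 kcal/mol; the gap, 0.7 kcal/mol, lies inside the margin; had nothing been added, 2.9 kcal/mol would lie between the two.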